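Bonds to make and break in `COC[C:8](=[O:3])/[CH:6]=[CH:7]\[O:4][Si:9](C)(C)C>>COC/[C:8]([O:3][Si:9](C)(C)C)=[CH:6]/[CH:7]=[O:4]`: O3-Si9 forms, O4-Si9 breaks. The step drawn here, read from left to right, is a 1,5-shift of a silyl group between the two oxygens of a silyl enol ether of a 1,3-dicarbonyl compound. Start with the left side. The reactant is a ketone at C8: C8 carries the carbonyl oxygen O3, a methoxymethyl group and the alkene carbon C6. C6 bears one hydrogen and is double-bonded to C7, which also bears one hydrogen. C7 carries O4, and O4 carries Si9, the silicon of a trimethylsilyl group. So the chain that links the two oxygens runs O3, C8, C6, C7, O4, and Si9 is bonded at the O4 end of it. The double bond C6-C7 is drawn with C8 and O4 on the same side. The methoxymethyl group has no bond on the list of changes: its ether oxygen and its methylene carbon keep their connections, and the three methyl groups stay on Si9 throughout. Four bonds of the chain change order as drawn. C8-C6 rises to a double bond and C6-C7 drops to a single bond. C7-O4 rises to a double bond and O3-C8 drops to a single bond. What is new in the product `COC/[C:8](=[CH:6]/[CH:7]=[O:4])[O:3][Si:9](C)(C)C`: C8 now carries the trimethylsilyloxy group on a double bond to C6, and C7 is an aldehyde carbon, with O4 as its carbonyl oxygen and one hydrogen. On the new double bond C8-C6, the trimethylsilyloxy oxygen O3 and the aldehyde carbon C7 are drawn on the same side. Both barriers are electronic energies in the gas phase, counted from the reactant at its lowest located minimum, on geometries from B3LYP-D3(BJ)/def2-SVP. At B3LYP-D3(BJ)/def2-SVP this step's barrier is 11.3 kcal/mol, at B3LYP-D3(BJ)/def2-TZVP 12.6 kcal/mol: a move by +1.3 kcal/mol. That move has a median of +0.7 kcal/mol in its class (96 steps computed alike) and runs from +0.2 kcal/mol to +1.4 kcal/mol in eight of ten: this step lies inside that span. The barrier at B3LYP-D3(BJ)/def2-SVP with the class's median added came within 0.7 kcal/mol of the barrier at B3LYP-D3(BJ)/def2-TZVP in eight of ten or more of these steps: allow for as much on a next step of the class. For this step too the sum came within the allowance: 12.0 kcal/mol, 0.6 kcal/mol from its barrier at B3LYP-D3(BJ)/def2-TZVP; taken as it is, the barrier at B3LYP-D3(BJ)/def2-SVP misses that at B3LYP-D3(BJ)/def2-TZVP by 1.3 kcal/mol; this step is itself among the 96 steps counted.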